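I start with the drawn reactant, `Fc1cccc([C@@H:6]([C:1]#[CH:2])[O:9][CH:5]=[CH2:4])c1`. C6 carries three groups: the fluorophenyl ring, the ethynyl unit through C1, and the ether oxygen O9. O9 is bonded on its other side to C5, the inner carbon of a vinyl group that ends at C4. The fluorine sits on the ring, meta to C6.

Now the product, `Fc1cccc([CH:6]=[C:1]=[CH:2][CH2:4][CH:5]=[O:9])c1`. C4-C2 forms. O9-C6 breaks. C5-O9 and C6-C1 rise to double bonds, C1-C2 drops from a triple to a double bond, and C4-C5 drops to a single bond. I count the reacting atoms at the saddle point: a ring of six.

What would one expect for the height? The forecaster reasoned that the aryl ring on C6 should ease the loosening of the bond to oxygen. It thought the fluorine would matter little. It also expected the linear alkyne to pay a price for bending toward the allene, so the barrier should lie at the upper end of what it took as typical. For the reaction energy, the forecaster argued that making a carbonyl group should be the main gain. It expected the change from alkyne to allene to be about neutral, and it thought that the allene next to the aryl ring would add some stabilisation.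

I need a convention now: unless something else is named, an energy here is an electronic energy at ωB97M-V/def2-TZVP on geometries from B3LYP-D3(BJ)/def2-SVP in the gas phase, and a barrier is counted from the reactant at its lowest located minimum. For this saddle point the calculation finds a 30.4 kcal/mol barrier in electronic energy above the reactant at its lowest located minimum at ωB97M-V/def2-TZVP//B3LYP-D3(BJ)/def2-SVP in the gas phase. On the height, the blind forecast of 29.0 kcal/mol for the barrier in electronic energy above the reactant at its lowest located minimum at ωB97M-V/def2-TZVP//B3LYP-D3(BJ)/def2-SVP in the gas phase came out 1.4 kcal/mol too low, which counts as a hit. The blind forecast of -20.0 kcal/mol for the reaction energy in electronic energy between the separate, relaxed molecules of the two sides at ωB97M-V/def2-TZVP//B3LYP-D3(BJ)/def2-SVP in the gas phase came out 5.6 kcal/mol too high.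

I move through the kinds of energy. With vibrations included, going from electronic energy to electronic energy with zero-point energy at B3LYP-D3(BJ)/def2-SVP in the gas phase lowers the barrier, counted from the reactant at its lowest located minimum, by 1.8 kcal/mol. Next, going from electronic energy to enthalpy at B3LYP-D3(BJ)/def2-SVP in the gas phase lowers the barrier, counted from the reactant at its lowest located minimum, by 2.0 kcal/mol. Then comes a 29.0 kcal/mol barrier in free energy (harmonic, 1 atm) above the reactant at its lowest located minimum at ωB97M-V/def2-TZVP//B3LYP-D3(BJ)/def2-SVP in the gas phase.

The treatment after Grimme places each vibration's entropy between that of a harmonic oscillator and that of a free rotor, closer to the rotor the softer the vibration, while zero-point energy and enthalpy stay harmonic. With it I get a 29.0 kcal/mol barrier in free energy (low modes after Grimme, 1 atm) above the reactant at its lowest located minimum at ωB97M-V/def2-TZVP//B3LYP-D3(BJ)/def2-SVP in the gas phase. At the other standard state it is a 29.0 kcal/mol barrier in free energy (low modes after Grimme, 1 M) above the reactant at its lowest located minimum at ωB97M-V/def2-TZVP//B3LYP-D3(BJ)/def2-SVP in the gas phase.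

One question remains: where does the count begin? The same saddle point also has a 29.7 kcal/mol barrier in electronic energy above the minimum at the reactant end of the path at ωB97M-V/def2-TZVP//B3LYP-D3(BJ)/def2-SVP in the gas phase.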